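`CO[C@@H:3]1[C:7](=O)[CH:8]=[C:4]1c1cccnc1`

A methoxy group sits on C3, a carbonyl oxygen on C7 and a pyridine ring on C4 in the step `CO[C@@H:3]1[C:7](=O)[CH:8]=[C:4]1c1cccnc1>>CO/[CH:3]=[C:4](/c1cccnc1)[CH:8]=[C:7]=O`. C8 carries one hydrogen. The reactant is drawn as a four-membered ring. From the drawing, C7-C3 breaks, C7-C8 rises to a double bond, C4-C3 rises to a double bond and C8-C4 drops to a single bond. The step drawn here, read from left to right, is an electrocyclic ring opening of a cyclobutenone to a vinylketene.

The forecaster reasoned that the barrier would be set by the cost of stretching the ring bond against the gain from opening the ring. It reasoned that the methoxy oxygen should feed a lone pair into the developing p orbital at C3 and lower the barrier. The forecaster expected the pyridine ring to give a further lowering through conjugation. It reasoned that the ring bond must be largely broken at the transition state, which would keep the barrier up. The forecaster reasoned that relief from opening the ring would be partly cancelled by trading a carbon-carbon single bond for a weak ketene arrangement of pi bonds. It expected conjugation of the methoxy group and the pyridine ring into the vinylketene to tip the balance downhill.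

To put numbers on the step, the level is ωB97M-V/def2-TZVP//B3LYP-D3(BJ)/def2-SVP in the gas phase and the energies are given in electronic energy, unless something else is named; a barrier is counted from the reactant at its lowest located minimum. The saddle point lies at a barrier in electronic energy above the reactant at its lowest located minimum at ωB97M-V/def2-TZVP//B3LYP-D3(BJ)/def2-SVP in the gas phase that comes to 37.4 kcal/mol. The blind forecast of 26.0 kcal/mol for the barrier in electronic energy above the reactant at its lowest located minimum at ωB97M-V/def2-TZVP//B3LYP-D3(BJ)/def2-SVP in the gas phase was 11.4 kcal/mol too low.

Zero-point energy is the vibrational energy that a molecule keeps even in its lowest vibrational state. Counting it yields a barrier in electronic energy with zero-point energy above the reactant at its lowest located minimum at ωB97M-V/def2-TZVP//B3LYP-D3(BJ)/def2-SVP in the gas phase that comes to 35.5 kcal/mol. The calculation continues with a barrier in enthalpy above the reactant at its lowest located minimum at ωB97M-V/def2-TZVP//B3LYP-D3(BJ)/def2-SVP in the gas phase that comes to 35.5 kcal/mol. Next comes a barrier in free energy (harmonic, 1 atm) above the reactant at its lowest located minimum at ωB97M-V/def2-TZVP//B3LYP-D3(BJ)/def2-SVP in the gas phase that comes to 35.6 kcal/mol. The treatment of the low modes and the change of standard state, both applied, give a barrier in free energy (low modes after Grimme, 1 M) above the reactant at its lowest located minimum at ωB97M-V/def2-TZVP//B3LYP-D3(BJ)/def2-SVP in the gas phase that comes to 35.5 kcal/mol.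

The method is the next thing to vary: on the geometries optimised at B3LYP-D3(BJ)/def2-SVP, the saddle point's and those of the minima on both sides, the barrier in electronic energy above the reactant at its lowest located minimum in the gas phase comes to 33.1 kcal/mol at B3LYP-D3(BJ)/def2-SVP, 37.6 kcal/mol at M06-2X/6-31G(d), 35.9 kcal/mol at PBE0-D3(BJ)/def2-SVP, 34.7 kcal/mol at PBE0-D3(BJ)/def2-TZVP and 37.4 kcal/mol at ωB97M-V/def2-TZVP.

Solvent continua come last. For acetonitrile, going from the gas phase to the SMD (solvation model based on density) continuum model of acetonitrile at B3LYP-D3(BJ)/def2-SVP, in electronic energy, raises the barrier, counted from the reactant at its lowest located minimum, by 1.3 kcal/mol. For toluene, going from the gas phase to the SMD (solvation model based on density) continuum model of toluene at B3LYP-D3(BJ)/def2-SVP, in electronic energy, moves the barrier, counted from the reactant at its lowest located minimum, by 0.9 kcal/mol, which counts as about the same.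

The path leads to `CO/C=C(\C=C=O)c1cccnc1`. The step has a reaction energy in electronic energy between the minima at the two ends of the path at ωB97M-V/def2-TZVP//B3LYP-D3(BJ)/def2-SVP in the gas phase that comes to 3.6 kcal/mol. The two sides have a reaction energy in electronic energy between the separate, relaxed molecules of the two sides at ωB97M-V/def2-TZVP//B3LYP-D3(BJ)/def2-SVP in the gas phase that comes to -1.7 kcal/mol. The blind forecast of -4.0 kcal/mol for the reaction energy in electronic energy between the separate, relaxed molecules of the two sides at ωB97M-V/def2-TZVP//B3LYP-D3(BJ)/def2-SVP in the gas phase was 2.3 kcal/mol too low.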